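`Br[C:2]#[N+:1][O-:6].N#CC[N:9]=[CH2:5]>>N#CC[N:9]1[C:2](Br)=[N:1][O:6][CH2:5]1`

`Br[C:2]#[N+:1][O-:6].FC(F)(F)[N:9]=[CH2:5]>>FC(F)(F)[N:9]1[C:2](Br)=[N:1][O:6][CH2:5]1`

The pair shown is made of two reactions of a single class: each time, from left to right as drawn, a 1,3-dipolar cycloaddition of a nitrile oxide to an imine.

Both members use the same nitrile oxide, `[O-:6][N+:1]#[C:2]Br`, with bromine on C2, the positive charge on N1 and the negative charge on O6. In the cyanomethyl member and the trifluoromethyl member alike, it meets an imine with a methylene end, C5, double-bonded to the nitrogen N9. The left-hand side of each reaction holds these two separate molecules. The right-hand side holds one molecule with a ring of five atoms, running N9, C2, N1, O6, C5 and back to N9, and the bromine is on C2.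

Two new bonds appear in both members. C2-N9 forms, joining the nitrile oxide carbon to the imine nitrogen, and O6-C5 forms, joining the oxygen to the methylene end. C2-N1 drops from a triple to a double bond, N9-C5 drops to a single bond, and the drawn charges on N1 and O6 are gone.

One group changes. In the cyanomethyl member, N9 bears a methylene carbon carrying a cyano group; in the trifluoromethyl member, it bears a carbon carrying three fluorines. On both sides of each reaction that group stands directly on N9, an atom whose bonds change.

The level B3LYP-D3(BJ)/def2-SVP and the gas phase are common to the four reaction energies; structures are not part of the comparison: reactants and products are those of B3LYP-D3(BJ)/def2-SVP, and so are the harmonic frequencies; lower means further towards the negative; at 1.0 kcal/mol or less apart, two reaction energies are too close to call; either member's reaction energy is a difference between the separate, relaxed molecules of the two sides: right-hand side less left-hand side; a molecule's zero-point-corrected energy takes in, beside the electronic energy, the energy that its harmonic vibrations keep at absolute zero.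

In electronic energy the cyanomethyl member shows a reaction energy of -44.2 kcal/mol, the trifluoromethyl member one of -42.3 kcal/mol: a difference of 1.9 kcal/mol, and the cyanomethyl member lies lower.

In the zero-point-corrected energy the reaction energy of the cyanomethyl member is -40.3 kcal/mol and that of the trifluoromethyl member -38.8 kcal/mol, so that the cyanomethyl member lies 1.5 kcal/mol lower.

The difference, the trifluoromethyl member's reaction energy less the cyanomethyl member's, is what a formal exchange would cost or give: the trifluoromethyl member's reaction forwards together with the cyanomethyl member's backwards.

As the kind of energy changes, the cyanomethyl member's reaction energy shifts by +3.9 kcal/mol, the trifluoromethyl member's by +3.5 kcal/mol; the difference between the two changes by 0.4 kcal/mol, from +1.9 kcal/mol to +1.5 kcal/mol.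

From 67 reactions of this class 81 pairs were formed and counted: signs aside, the median is 4.2 kcal/mol for a reaction energy's shift and 0.8 kcal/mol for a difference's change, and 1.3 kcal/mol bounds the change in eight pairs out of ten; 67 pairs can be ranked in electronic energy, and in the zero-point-corrected energy the ranking is unchanged in 61, reversed in none and lost, as too close, in 6; the pairs counted for the class include this pair.

Given a further pair from this class, the difference in electronic energy is kept as the estimate in the zero-point-corrected energy, with 1.3 kcal/mol either way covering eight cases out of ten; of the 67 ranked pairs the ranking survives in 61; single reaction energies are shifted at least twice as much, 4.2 kcal/mol against 0.8 kcal/mol in the median; the counts compare one setting with the other and give no verdict on the harmonic treatment.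

This pair's own difference changes by 0.4 kcal/mol between the two settings, within the rule's 1.3 kcal/mol; the ranking is the same both times: the cyanomethyl member lies lower in electronic energy and in the zero-point-corrected energy.

How often such an estimate holds was counted on some computed cases of the class; for further cases it may hold less often.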